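The bonds to be made and broken stand between labelled atoms in the reaction as drawn: `C[Si](C)(C)[C:1](C)=[C:9]=O.[CH2:2]=[O:6]>>C[Si](C)(C)[C@@:1]1(C)[C:9](=O)[O:6][CH2:2]1`.

As drawn, from left to right, this step is a [2+2] cycloaddition of a ketene with a carbonyl compound to a beta-lactone.

What are the molecules on the left? One is the ketene `C[C:1](=[C:9]=O)[Si](C)(C)C`, in which a double bond joins C1 to C9. The other is formaldehyde `[CH2:2]=[O:6]`, in which a double bond joins C2 to O6.

What stands on the right? A single molecule, the beta-lactone `C[C@@]1([Si](C)(C)C)COC1=O`. It holds a four-membered ring.

Which bonds are new? C1-C2 forms, a new bond from the substituted carbon of the ketene to the carbon of formaldehyde. C9-O6 forms as well, a new bond from the central carbon of the ketene to the oxygen of formaldehyde.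

Which bonds are gone? What is lost is one bond of each of the two double bonds: C1-C9 drops to a single bond, and C2-O6 drops to a single bond.

What sits at the reacting atoms? C1 carries a methyl group and a trimethylsilyl group, and in the product it is a stereocentre, drawn in one configuration. C2 carries two hydrogens. C9 carries the oxygen of the ketene, which is the carbonyl oxygen of the lactone. O6 is the ring oxygen of the lactone.

The class is one in which two molecules become one; a single level serves throughout, B3LYP-D3(BJ)/def2-SVP in the gas phase, for geometries and harmonic frequencies too; both reaction energies are differences between the separate, relaxed molecules of the two sides, product side less reactant side. The electronic reaction energy of this step, -31.8 kcal/mol, becomes -26.6 kcal/mol with zero-point energy: the correction amounts to +5.2 kcal/mol. Every vibration keeps some energy even at absolute zero, its zero-point energy; two molecules end as one, so free motion has turned into further vibrations, and the product side holds more zero-point energy. For the 22,029 computed steps of whatever class in which two molecules become one, the largest with 28 non-hydrogen atoms, the corrections have their median at +4.5 kcal/mol; +3.4 kcal/mol to +5.6 kcal/mol holds four in five; without a class to go by, the estimate is the electronic reaction energy plus 4.5 kcal/mol, give or take 1.1 kcal/mol. That margin comes from the classes counted, most of them cycloadditions, and holds less often outside them. Set apart as this class, 383 counted steps show a median correction of +4.8 kcal/mol, with +4.2 kcal/mol to +5.2 kcal/mol for four in five; this step's own correction lies at the upper end of that range. The class's rule gives a further step's reaction energy with zero-point energy as its electronic reaction energy plus 4.8 kcal/mol, give or take 0.6 kcal/mol (how far that range reaches from its median); the two margins come from how far the corrections scatter; the error of the level itself is in neither. For this step the count of molecules alone leads to -27.3 kcal/mol, the calculation to -26.6 kcal/mol: a gap of 0.7 kcal/mol, inside the count's margin of 1.1 kcal/mol. With the class known, -31.8 kcal/mol plus 4.8 kcal/mol comes to -27.0 kcal/mol, which leaves 0.4 kcal/mol to the computed -26.6 kcal/mol, inside the class's margin of 0.6 kcal/mol; of the two the class's rule lands nearer.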